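Notes to self on this step: `CC(=O)[C:6]#[N+:7][S-:1].COC[C:5]#[N:3]>>COC[c:5]1[s:1][n:7][c:6](C(C)=O)[n:3]1`. Two new bonds have to be made, C6-N3 and S1-C5, and nothing has to be cut outright. C6-N7 and N3-C5 stay in place: each is drawn as a triple bond on the left and as a ring bond on the right. The step drawn here, read from left to right, is a 1,3-dipolar cycloaddition of a nitrile sulfide to a nitrile.

Now the molecules, one at a time. `CC(=O)[C:6]#[N+:7][S-:1]` is a chain of three atoms, C6, N7 and S1, and all three react. C6 is triply bonded to N7, N7 carries the formal positive charge, and S1, at the end of the chain, carries the formal negative charge. S1 has N7 as its only neighbour. C6 has one further neighbour, the carbonyl carbon of an acetyl group, so that group sits directly on a reacting atom.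

The other molecule, `COC[C:5]#[N:3]`, has no formal charges. C5 is triply bonded to N3, and N3 is a terminal atom with C5 as its only neighbour. On its other side C5 carries a methylene group, and that methylene carries a methoxy group, which puts the ether oxygen two bonds away from C5.

Now the pairing of the ends. S1-C5 joins the sulfur end of the chain to the nitrile carbon, and C6-N3 joins the carbon end of the chain to the nitrile nitrogen.

The product is `COC[c:5]1[s:1][n:7][c:6](C(C)=O)[n:3]1`. It holds a five-membered ring of one sulfur, two nitrogens and two carbons, and both formal charges are gone. Walking around the ring from S1, the atoms run N7, C6, N3, C5 and back to S1. S1 keeps N7 as a neighbour and gains C5. The acetyl group stays on C6 and the methoxymethyl group stays on C5, so both substituents stand on ring carbons, with N3 between those two carbons.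

Counted from the complex of the two partners, the energies are electronic, at B3LYP-D3(BJ)/def2-SVP in the gas phase; how far a bond has come is measured by the share made of its change in Wiberg bond order from end to end of the path. 10.0 kcal/mol is the barrier, -44.3 kcal/mol the reaction energy. The saddle point in numbers: C6-N3 2.13 Å (bond order 0.26) and S1-C5 2.59 Å (bond order 0.24). On the mean the two forming bonds have come 21% of their way at the saddle point; the 55 steps of its class computed alike show a median of 20%, eight of ten between 17% and 22%: this step lies at the upper edge of that span, within a point of its end. These steps split at their median reaction energy, -51.7 kcal/mol: the more downhill half has its saddle points at a median of 18%, the other half at 21%: in this class the bonds have come less far at the saddle points of the more downhill steps; this step is of the less downhill half. Taken class by class, 154 classes computed alike: the classes' saddle points lie at a median of 26% in the third with the most downhill median reaction energies (-108.0 kcal/mol to -35.0 kcal/mol), 39% in the middle third, 51% in the third at the uphill end (-10.0 kcal/mol to +38.3 kcal/mol); this step's class, at -51.7 kcal/mol, belongs to the first third; for related steps textbooks know this direction, the more downhill the earlier the saddle point, as the Hammond postulate. In this step's class the bonds have come within 3 points of the class's median in eight of ten or more of the steps: so much to allow for on a next step of the class; less far the more downhill that next step is.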